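A: Look at `CC(=O)O[C:7]1=[C:2](C)[CH2:6][S:5](=O)(=O)[CH2:9]1`. It is a five-membered ring holding one sulfur, S5, which carries two oxygens. S5 is bonded to two methylene carbons, C6 and C9. C6 is joined to C2, which bears a methyl group. C9 is joined to C7, which bears the acetoxy group. C2 and C7 share the ring's double bond.

B: And the products?

A: `[CH2:6]=[C:2](C)[C:7](=[CH2:9])OC(C)=O` and `O=[S:5]=O`. C6-S5 breaks and C9-S5 breaks, and sulfur leaves with its two oxygens. C6-C2 rises to a double bond, C7-C9 rises to a double bond, and C2-C7 drops to a single bond.

B: One molecule goes in and two come out. How high is the saddle point, and which number do you mean when you say barrier?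

A: A convention comes before any energy: the level is ωB97M-V/def2-TZVP//B3LYP-D3(BJ)/def2-SVP in the gas phase and the energies are given in electronic energy, unless something else is named; a barrier is counted from the reactant at its lowest located minimum.

B: Then the bare value, please.

A: The calculation finds a barrier of 35.3 kcal/mol in electronic energy above the reactant at its lowest located minimum at ωB97M-V/def2-TZVP//B3LYP-D3(BJ)/def2-SVP in the gas phase.

B: What does the zero-point energy do to it?

A: With the vibrations included, going from electronic energy to electronic energy with zero-point energy at B3LYP-D3(BJ)/def2-SVP in the gas phase lowers the barrier, counted from the reactant at its lowest located minimum, by 2.3 kcal/mol.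

B: What comes next, and how high is it?

A: The computed result is a barrier of 33.5 kcal/mol in enthalpy above the reactant at its lowest located minimum at ωB97M-V/def2-TZVP//B3LYP-D3(BJ)/def2-SVP in the gas phase.

B: Remind me what you mean by that quantity.

A: The enthalpy of activation is the difference in heat content between the saddle point and the starting minimum, thermal terms included.

B: And the free energy?

A: In the harmonic treatment this step has a barrier of 31.3 kcal/mol in free energy (harmonic, 1 atm) above the reactant at its lowest located minimum at ωB97M-V/def2-TZVP//B3LYP-D3(BJ)/def2-SVP in the gas phase.

B: How are the low modes handled?

A: Treated in the other way, they leave a barrier of 32.1 kcal/mol in free energy (low modes after Grimme, 1 atm) above the reactant at its lowest located minimum at ωB97M-V/def2-TZVP//B3LYP-D3(BJ)/def2-SVP in the gas phase.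

B: Does the standard state matter here?

A: At the other standard state the calculation returns a barrier of 31.3 kcal/mol in free energy (harmonic, 1 M) above the reactant at its lowest located minimum at ωB97M-V/def2-TZVP//B3LYP-D3(BJ)/def2-SVP in the gas phase.

B: Last, the starting point of the count. What if you begin where the path itself ends on the reactant side?

A: Counted from there, the step shows a barrier of 35.3 kcal/mol in electronic energy above the minimum at the reactant end of the path at ωB97M-V/def2-TZVP//B3LYP-D3(BJ)/def2-SVP in the gas phase.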